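A: Read the reactant `C[C@@H](O)[CH2:1][CH:3]=O` as drawn. C3 is the aldehyde carbon and bears H3 and the carbonyl oxygen. C1 is the methylene carbon beside it and bears H1. On the other side of C1 sits a carbon that bears a hydroxyl group and a methyl group.

B: Which bonds change?

A: C1-H1 breaks, C3-H3 breaks, and H1-H3 forms. The products are `C[C@@H](O)[CH:1]=[C:3]=O` and `[H][H]`. In the drawing C1-C3 rises to a double bond. The reacting atoms C1, H1, H3 and C3 form a ring of four atoms at the transition state.

B: What would one expect from the structures alone?

A: The forecaster reasoned that a four-centre loss of dihydrogen should be costly. It thought that H3 would be hydridic and that H1 would be somewhat acidic beside the carbonyl group. The forecaster argued that this pairing should ease the barrier compared with a plain alkane. The forecaster held that the hydroxyl and methyl groups would be spectators.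

B: And for the geometry?

A: The forecaster expected the bond between the two hydrogens to be substantially made at the transition state. It thought that H3 should be the mobile hydrogen, so it expected a strong stretch of C3-H3. Counted in bond order, the forecaster expected C3-H3 to be further along than H1-H3.

B: Then the lengths. What are the two carbon-hydrogen bonds in the reactant?

A: The calculation gives C1-H1 measuring 1.09 Å in the reactant as the data set optimised it and C3-H3 measuring 1.11 Å.

B: And at the saddle point?

A: There the calculation gives H1-H3 at 1.03 Å and C1-H1 at 1.67 Å and C3-H3 at 1.30 Å at the transition state. For the new bond the calculation gives H1-H3 measuring 0.75 Å in the products as the data set optimised them together.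

B: What became of the two lengths that the forecaster named?

A: On the new bond, the blind forecast of 1.00 Å for H1-H3 at the transition state came out 0.03 Å too short, which counts as a hit. On the aldehyde bond, the forecast of 1.48 Å for C3-H3 came out 0.18 Å too long.

B: The two breaking bonds are unequal in that picture. How far has each come in bond order?

A: A word on definitions: the charges are IAO charges and the bond orders are of Wiberg's kind, in the IAO basis, at B3LYP-D3(BJ)/def2-SVP on the data set's geometries. By that count, C1-H1 has made 75% of its change in bond order at the transition state, and C3-H3 has made 44% of its change in bond order. For the new bond, H1-H3 has made 27% of its change in bond order.

B: Which bond is further along, then?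

A: C1-H1 is further along than C3-H3 at the transition state, and C1-H1 is further along than H1-H3 at the transition state. On the remaining pair: the blind forecast that C3-H3 would be further along than H1-H3 at the transition state has the numbers leaning in its favour: the bond orders put C3-H3 ahead, though it does not lead by enough on every measure for a firm call.

B: Was H3 hydridic and H1 protic in the charges?

A: In the reactant the calculation gives H1 with a charge of 0.14 e in the reactant as the data set optimised it and H3 with a charge of 0.10 e. At the saddle point it gives H1 with a charge of 0.21 e at the transition state and H3 with a charge of 0.08 e.

B: What about the carbon-carbon bond?

A: The calculation gives a bond order of 1.37 for C1-C3.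

B: Does the saddle point look like either side?

A: On average, the three forming and breaking bonds have made 49% of their change in bond order on average, and this is a central transition state.

B: Now the energies. Under which convention?

A: Here energies are given in electronic energy at ωB97X-D3/def2-TZVP in the gas phase, unless something else is named, and a barrier is counted from the reactant as the data set optimised it. The energies at ωB97X-D3/def2-TZVP are those of the data set of Grambow, Pattanaik and Green; the set checked that the motion of the imaginary mode fits the bonds that change and reports no path followed down from the saddle point; bond orders, charges and any energy named at B3LYP-D3(BJ)/def2-SVP are ours, on the data set's geometries.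

B: How high is the barrier?

A: The calculation gives an 86.1 kcal/mol barrier in electronic energy at ωB97X-D3/def2-TZVP in the gas phase (above the reactant as the data set optimised it). Against that, the blind forecast of 80.0 kcal/mol for the barrier in electronic energy at ωB97X-D3/def2-TZVP in the gas phase (above the reactant as the data set optimised it) came out 6.1 kcal/mol too low.

B: How do the two sides compare?

A: The calculation gives a reaction energy of 35.6 kcal/mol in electronic energy at ωB97X-D3/def2-TZVP in the gas phase (between the two sides as the data set optimised them).

B: And the way back?

A: For that the calculation gives a 50.5 kcal/mol reverse barrier in electronic energy at ωB97X-D3/def2-TZVP in the gas phase (above the products as the data set optimised them together, as one complex).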